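`CO[C:9]1=[CH:1][C:4](=O)[C@@H:7]1OC(C)=O`

Take the structures as drawn, and start with what sits on the ring. You have a ring of four carbons: C1, C4, C7 and C9. C9 carries a methoxy group and is joined to C1 by the ring's double bond. C1 carries one hydrogen. C4 is the carbonyl carbon, with C1 on one side and C7 on the other. C7 is the one saturated ring carbon: it carries a hydrogen and an acetoxy group, and it closes the ring back to C9. The two oxygen substituents therefore sit on neighbouring ring carbons, C9 and C7.

Now read the reaction as drawn: `CO[C:9]1=[CH:1][C:4](=O)[C@@H:7]1OC(C)=O>>CO/[C:9]([CH:1]=[C:4]=O)=[CH:7]/OC(C)=O`.

What has happened to the ring? C4-C7 breaks and the ring opens to a chain. C4-C1 rises to a double bond, and C9-C7 rises to a double bond. C1-C9 drops to a single bond. The methoxy group stays on C9, and the acetoxy group stays on C7.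

As drawn, from left to right, this step is an electrocyclic ring opening of a cyclobutenone to a vinylketene.

What can you say from the structures alone? Follow a forecaster who saw only these drawings. The forecaster reasoned that a single motion would carry the ring open through one transition state. It expected no intermediate on the way and therefore one stage.

How hard should the opening be? The forecaster argued that an oxygen group on C7 would prefer to rotate outward, away from the ketene arm. It inferred that the acetoxy group would have to rotate inward to reach the drawn product. That sense of rotation should be the disfavoured one for an oxygen group, and it should push the barrier noticeably above that of the unsubstituted parent ring.

And where should the summit lie? The forecaster expected an exothermic step, with the ring bond breaking ahead of the new double bonds. It concluded that the transition state would be central.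

Now follow the path itself. Energies are given in electronic energy at B3LYP-D3(BJ)/def2-SVP in the gas phase, unless something else is named, and a barrier is counted from the minimum at the reactant end of the path. The bond orders are of Wiberg's kind, in the IAO basis and the charges are IAO charges.

Watch the ring bond at the carbonyl carbon, C4-C7, the one that breaks. 4% into the stretch of the path in which the bonds change, the electronic energy at B3LYP-D3(BJ)/def2-SVP in the gas phase stands at 13.1 kcal/mol above the minimum at the reactant end of the path; C4-C7 is 1.67 Å long (bond order 0.82).

Stay with that bond: where along the path does its change reach the middle? C4-C7 is half changed at 48% of the stretch of the path in which the bonds change.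

Next, look at the same bond at the summit of the climb. 57% into the stretch of the path in which the bonds change, the electronic energy at B3LYP-D3(BJ)/def2-SVP in the gas phase stands at 31.1 kcal/mol above the minimum at the reactant end of the path; C4-C7 is 2.15 Å long (bond order 0.38). At 57% of that stretch the path is not yet at its end: the energy there lies 31.3 kcal/mol above the minimum at the product end of the path. The calculation gives a -0.2 kcal/mol reaction energy in electronic energy between the minima at the two ends of the path at B3LYP-D3(BJ)/def2-SVP in the gas phase.

How high is the summit? The step has a barrier in electronic energy above the minimum at the reactant end of the path at B3LYP-D3(BJ)/def2-SVP in the gas phase that comes to 31.1 kcal/mol. Beside it stands a barrier in electronic energy above the minimum at the reactant end of the path at ωB97M-V/def2-TZVP//B3LYP-D3(BJ)/def2-SVP in the gas phase that comes to 34.6 kcal/mol. For that height, the blind forecast of 31.0 kcal/mol for the barrier in electronic energy above the minimum at the reactant end of the path at B3LYP-D3(BJ)/def2-SVP in the gas phase came out 0.1 kcal/mol too low, which counts as a hit.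

Where does the transition state lie? The transition state comes at 57% of the stretch of the path in which the bonds change. On its position along the path, the blind forecast that the transition state would be central does not hold: judged by how far the bond changes have come, the transition state is late.

And the shape of the whole path? The forecast that the path would run in one stage holds: the path runs in one stage. With the geometries unchanged, a better level, ωB97M-V/def2-TZVP, gives this step a reaction energy of +3.3 kcal/mol. In electronic energy the step is therefore uphill, not downhill.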